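`N#C[C@@H:3](CN)[NH2:2]`

Student: How high is the barrier for moving H3 from C3 to N2, and how does that number depend on the level at which it is evaluated?

Tutor: Start with the ring in which the bonds change. At the saddle point the reacting atoms N2, C3 and H3 form a ring of three atoms. To see where it comes from, read the reactant `N#C[C@@H:3](CN)[NH2:2]`. C3 carries four things: the cyano group, an aminomethyl group, the amino nitrogen N2, and H3. N2 is bonded directly to C3, so the hydrogen travels between two neighbouring atoms. Two bonds change: C3-H3 breaks and N2-H3 forms. In the product `N#C[C-:3](CN)[NH3+:2]` the drawing puts a formal negative charge on C3 and a formal positive charge on N2, which now holds three hydrogens.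

That much the structures tell us. What stays open is a matter of energy. How high is the climb to the three-membered ring? How far above the reactant does the charge-separated product lie? Does the dispersion term matter for the barrier? What does a change of functional and basis set do to it?

A convention comes before any energy: unless something else is named, an energy here is an electronic energy at B3LYP-D3(BJ)/def2-SVP in the gas phase, and a barrier is counted from the minimum at the reactant end of the path. The saddle point and both minima were optimised at that level, and every other level is a single point on those structures.

For the climb itself, the calculation gives a barrier of 64.8 kcal/mol in electronic energy above the minimum at the reactant end of the path at B3LYP-D3(BJ)/def2-SVP in the gas phase. For the product, it gives a reaction energy of 37.0 kcal/mol in electronic energy between the minima at the two ends of the path at B3LYP-D3(BJ)/def2-SVP in the gas phase.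

Now keep the functional and basis set and take away the dispersion correction. The calculation then gives a barrier of 64.7 kcal/mol in electronic energy above the minimum at the reactant end of the path at B3LYP/def2-SVP//B3LYP-D3(BJ)/def2-SVP in the gas phase, and for the product a reaction energy of 37.2 kcal/mol in electronic energy between the minima at the two ends of the path at B3LYP/def2-SVP//B3LYP-D3(BJ)/def2-SVP in the gas phase. As for the correction, at B3LYP-D3(BJ)/def2-SVP, in electronic energy, the D3(BJ) dispersion term moves the barrier, counted from the minimum at the reactant end of the path, by 0.1 kcal/mol, which counts as about the same.

Next comes the other functional with its triple-zeta basis set. Here the calculation gives a barrier of 67.7 kcal/mol in electronic energy above the minimum at the reactant end of the path at M06-2X/def2-TZVP//B3LYP-D3(BJ)/def2-SVP in the gas phase. For the product it gives a reaction energy of 40.5 kcal/mol in electronic energy between the minima at the two ends of the path at M06-2X/def2-TZVP//B3LYP-D3(BJ)/def2-SVP in the gas phase. Against the geometry's own level, going from B3LYP-D3(BJ)/def2-SVP to M06-2X/def2-TZVP//B3LYP-D3(BJ)/def2-SVP, in electronic energy in the gas phase, raises the barrier, counted from the minimum at the reactant end of the path, by 2.9 kcal/mol.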